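`C/[N:7]=[N+:4](\C)[N-:2]C(=O)CC#N.N#CC[C:9]#[CH:3]>>C[N:7]1[N:4](C)[N:2](C(=O)CC#N)[CH:3]=[C:9]1CC#N`

`C/[N:7]=[N+:4](\C)[N-:2]C(=O)CC#N.C[C:9]#[CH:3]>>C[N:7]1[N:4](C)[N:2](C(=O)CC#N)[CH:3]=[C:9]1C`

Read from left to right, both reactions drawn here are of one class: each is a 1,3-dipolar cycloaddition of an azimine to an alkyne.

One change between the two drawings: the group on C9 of the alkyne is cyanomethyl in the cyanomethyl member and methyl in the methyl member. Everything else matches atom for atom.

Note to self on the azimine, shared by both members: it is a chain of three nitrogens, N7, N4 and N2. N7 carries a methyl group and is double-bonded to N4. N4 carries the second methyl group and the formal positive charge. N2 carries the formal negative charge and a cyanoacetyl group, with the carbonyl carbon directly on N2 and a methylene and a cyano group beyond it.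

The partner is a terminal alkyne: C3 is triple-bonded to C9, and C3 bears the hydrogen.

Two bonds form, the same two in both members: N7-C9 and N2-C3. No bond breaks outright. N7-N4 drops to a single bond, and C9-C3 ends up as a double bond.

The changed group stands directly on a reacting atom: C9 is the alkyne carbon that takes on the new bond to N7. In the cyanomethyl member, a methylene lies between C9 and the cyano group.

Each product is a neutral ring of five atoms, three nitrogens and two carbons, running N7, N4, N2, C3, C9, and its one ring double bond joins C3 and C9.

One set of geometries, from B3LYP-D3(BJ)/def2-SVP, serves both levels; for either member a barrier is the height above the separated molecules; which barrier is the lower is said only for gaps over 1.0 kcal/mol; every barrier below is an electronic energy in the gas phase.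

At B3LYP/def2-SVP the barrier is 13.4 kcal/mol for the cyanomethyl member and 15.5 kcal/mol for the methyl member; the gap is 2.1 kcal/mol, and the lower barrier is the cyanomethyl member's.

At B3LYP-D3(BJ)/def2-SVP, the cyanomethyl member has a barrier of 4.5 kcal/mol and the methyl member one of 7.9 kcal/mol; the cyanomethyl member's is the lower by 3.4 kcal/mol.

From B3LYP/def2-SVP to B3LYP-D3(BJ)/def2-SVP the cyanomethyl member's barrier moves by -8.9 kcal/mol and the methyl member's by -7.6 kcal/mol; the gap, the methyl member's barrier less the cyanomethyl member's, goes from +2.1 kcal/mol to +3.4 kcal/mol: a move of 1.3 kcal/mol.

Taking the counted pairs of the class together, 354 pairs of 297 reactions, 8.6 kcal/mol is the median size of a barrier's move and 0.4 kcal/mol that of a gap's; eight of ten gaps move by 0.8 kcal/mol or less; where the gap is called at B3LYP/def2-SVP, in 214 pairs, the order holds at B3LYP-D3(BJ)/def2-SVP in 196, turns in 2 and is too close to call in 16; this pair is among those counted.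

Turning to a further pair of the class, the gap at B3LYP/def2-SVP carries over to B3LYP-D3(BJ)/def2-SVP as it is, within 0.8 kcal/mol in eight cases of ten; against a gap's 0.4 kcal/mol, a barrier's own median move is 8.6 kcal/mol: twice as much or more; the 0.8 kcal/mol comes from the spread of the gaps' moves and says nothing of the error of either level.

This pair's gap moves by 1.3 kcal/mol, beyond the allowance of 0.8 kcal/mol; the pair's order holds: the cyanomethyl member has the lower barrier at B3LYP/def2-SVP and at B3LYP-D3(BJ)/def2-SVP.

How often such an estimate holds was counted on some computed cases of the class; for further cases it may hold less often.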